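Notes to self: one hydrogen pair, one saddle point, three levels.

`[CH2:7]=[N:5]O` has a carbon-nitrogen double bond with a methylene end at C7, and N5 carries a hydroxyl group. `[NH2:9][OH:8]` has a hydroxyl group too, O8 with H8 on it, joined to N9, an amino nitrogen that holds H9. Both hydrogens that travel start on `[NH2:9][OH:8]`: H8 goes from O8 to N5, and H9 goes from N9 to C7. The hydroxyl group on N5 stays where it is, and `[CH3:7][NH:5]O` keeps it. So H8-N5 and H9-C7 form, while O8-H8 and N9-H9 break. N9-O8 rises to a double bond, which leaves `[NH:9]=[O:8]`, and C7-N5 drops to a single bond. At the saddle point the reacting atoms form a ring of six atoms: N5, H8, O8, N9, H9 and C7.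

The saddle point and the minima on both sides were optimised at B3LYP-D3(BJ)/def2-SVP. Then M06-2X/def2-TZVP and ωB97M-V/def2-TZVP are single points on those geometries. What is open: how high is this saddle point at each of the three levels, how far apart do the levels put it, and what happens to the reaction energy?

What follows is electronic energy at B3LYP-D3(BJ)/def2-SVP in the gas phase wherever nothing else is named, with each barrier counted from the separated molecules. The transfer of H8 and H9 has a barrier in electronic energy above the separated molecules at B3LYP-D3(BJ)/def2-SVP in the gas phase that comes to 30.0 kcal/mol. The single point on the same structures gives a barrier in electronic energy above the separated molecules at M06-2X/def2-TZVP//B3LYP-D3(BJ)/def2-SVP in the gas phase that comes to 43.5 kcal/mol. The remaining single point gives a barrier in electronic energy above the separated molecules at ωB97M-V/def2-TZVP//B3LYP-D3(BJ)/def2-SVP in the gas phase that comes to 43.7 kcal/mol.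

Now the two products against the two reactants, in the same order. The geometry's own level comes with a reaction energy of 18.9 kcal/mol in electronic energy between the separate, relaxed molecules of the two sides at B3LYP-D3(BJ)/def2-SVP in the gas phase. Next comes a reaction energy of 21.5 kcal/mol in electronic energy between the separate, relaxed molecules of the two sides at M06-2X/def2-TZVP//B3LYP-D3(BJ)/def2-SVP in the gas phase. The last entry for this step is a reaction energy of 20.3 kcal/mol in electronic energy between the separate, relaxed molecules of the two sides at ωB97M-V/def2-TZVP//B3LYP-D3(BJ)/def2-SVP in the gas phase.

Back to the saddle point: how far does each single-point barrier stand from the one at the geometry's own level? Set against B3LYP-D3(BJ)/def2-SVP, M06-2X/def2-TZVP//B3LYP-D3(BJ)/def2-SVP raises the barrier, counted from the separated molecules, by 13.4 kcal/mol, both in electronic energy in the gas phase. For the remaining single point, set against B3LYP-D3(BJ)/def2-SVP, ωB97M-V/def2-TZVP//B3LYP-D3(BJ)/def2-SVP raises the barrier, counted from the separated molecules, by 13.6 kcal/mol, both in electronic energy in the gas phase.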